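If the 4-methoxyphenyl group on this azide is swapped for a 3-cyanophenyl group, what happens to the barrier of its addition to the alkene?

Let us begin with what the drawing shows. Here is the first member: `COc1ccc([N:8]=[N+:5]=[N-:6])cc1.N#C/[CH:3]=[CH:9]/C#N>>COc1ccc([N:8]2[N:5]=[N:6][C@@H:9](C#N)[C@@H:3]2C#N)cc1`. The aryl ring sits directly on N8, an atom that gains a bond. C3 and C9, the two alkene carbons, each carry one cyano group and one hydrogen. Two bonds form, N8-C3 and N6-C9, and a five-membered ring closes through N8, N5, N6, C9 and C3. C3-C9 drops to a single bond, and so does N8-N5.

The second member uses the same alkene, `N#C/C=C/C#N`, with a different azide: `N#Cc1cccc([N:8]=[N+:5]=[N-:6])c1`. The one change lies on the ring attached to N8. The methoxy group of the first member stands para to N8, and the cyano group of the second stands meta to it. Neither group touches a reacting atom.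

Now for what the structures alone suggested. The forecaster reasoned that two cyano groups would leave the alkene short of electrons. It reasoned that the azide would then act as the nucleophilic partner and that anything enriching it should lower the barrier. The forecaster argued that the para methoxy group would push electrons toward the azide, while the meta cyano group should draw them away. The forecaster expected the 4-methoxyphenyl member to have the lower barrier. The forecaster guessed a size for the gap as well, and it reasoned that the ring between substituent and forming bonds would dilute the effect.

Here the level is ωB97M-V/def2-TZVP//B3LYP-D3(BJ)/def2-SVP in the gas phase, energies are told in electronic energy and a barrier is measured from the separated molecules, save where something else is named. As to the ordering, the blind forecast that the 4-methoxyphenyl member would have the lower barrier holds: the barrier in electronic energy above the separated molecules at ωB97M-V/def2-TZVP//B3LYP-D3(BJ)/def2-SVP in the gas phase for the 3-cyanophenyl member, 19.6 kcal/mol, is higher than that for the 4-methoxyphenyl member, 16.6 kcal/mol. The blind forecast of 1.5 kcal/mol for the gap by which the 4-methoxyphenyl member would lie below the other, both barriers taken in electronic energy above the separated molecules at ωB97M-V/def2-TZVP//B3LYP-D3(BJ)/def2-SVP in the gas phase, came out 1.5 kcal/mol too small, which counts as a hit. For the swap itself, the barrier in electronic energy above the separated molecules at ωB97M-V/def2-TZVP//B3LYP-D3(BJ)/def2-SVP in the gas phase of the 3-cyanophenyl member lies 3.0 kcal/mol above that of the 4-methoxyphenyl member.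

Next, take each transition state in turn and look at the two forming bonds, beginning with N8-C3, the bond on the atom that carries the aryl ring. The charges are IAO charges and the bond orders are of Wiberg's kind, in the IAO basis, at B3LYP-D3(BJ)/def2-SVP. Setting N8-C3 beside N6-C9, N6-C9 and N8-C3 are about equally far along at the transition state of the 4-methoxyphenyl member. Turning to the other azide, N6-C9 and N8-C3 are about equally far along at the transition state of the 3-cyanophenyl member. Along the path, the transition state is central in both members. Now place the two transition states side by side: the two members are about the same in the mean share of their change in bond order that the two forming bonds have made, the charge on N8, the charge on N6, the charge on C3, the charge on C9 and the synchronicity, all at the transition state.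

What remains is where the step ends and how the geometry level treats the pair. For the finished ring, the reaction energy in electronic energy between the separate, relaxed molecules of the two sides at ωB97M-V/def2-TZVP//B3LYP-D3(BJ)/def2-SVP in the gas phase for the 3-cyanophenyl member, -20.0 kcal/mol, is higher than that for the 4-methoxyphenyl member, -21.3 kcal/mol. Finally, for the level that supplied the geometries, the barrier in electronic energy above the separated molecules at B3LYP-D3(BJ)/def2-SVP in the gas phase for the 3-cyanophenyl member, 15.0 kcal/mol, is higher than that for the 4-methoxyphenyl member, 12.2 kcal/mol.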